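In `C[C:3]#[CH:5].CC[S:4][OH:9]>>CC[S@:4]([C:3](C)=[CH2:5])=[O:9]`, two bonds have to be made and one has to be broken: C5-H9 and C3-S4 form, and O9-H9 breaks. The hydrogen H9 leaves O9 of the sulfenic acid and ends on C5, the terminal carbon of the alkyne. S4, which carries the ethyl group, ends on C3, the alkyne carbon that bears the methyl group. C5-C3 is drawn triple on the left and double on the right. In the product, S4 holds the ethyl group, C3 and a doubly bonded O9, and C5 is a methylene end. The ethyl and methyl groups keep their connections throughout. As drawn, from left to right, this step is a syn addition of a sulfenic acid to an alkyne over five centres, giving the vinyl sulfoxide.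

All of this passes through one saddle point. How high does it lie? From which starting point is that height counted? And how far does the number move when the same structures are treated at another level of theory?

The setting, unless another is named: electronic energy, ωB97M-V/def2-TZVP//B3LYP-D3(BJ)/def2-SVP, the gas phase, with a barrier measured from the separated molecules. In that count the calculation assigns the saddle point a 14.0 kcal/mol barrier in electronic energy above the separated molecules at ωB97M-V/def2-TZVP//B3LYP-D3(BJ)/def2-SVP in the gas phase. The separated molecules are one starting point. The complex that `C#CC` and `CCSO` form is another. From that complex the same saddle point carries a 20.0 kcal/mol barrier in electronic energy above the complex of the two partners at ωB97M-V/def2-TZVP//B3LYP-D3(BJ)/def2-SVP in the gas phase. How far apart do the two zeros lie at the level of the geometries? Counted from the complex of the two partners the barrier in electronic energy at B3LYP-D3(BJ)/def2-SVP in the gas phase is 8.5 kcal/mol higher than counted from the separated molecules. The depth of the complex is no sharp number here: in a double-zeta basis close partners borrow each other's basis functions, and that lowers both the complex and the transition state by a few kcal/mol against the separated molecules.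

The zero is one thing that can be varied, and the level of theory is the next. The structures stay as they are, and only the energy at each of them is taken anew. With the saddle point and the minima on both sides kept as optimised at B3LYP-D3(BJ)/def2-SVP, the barrier in electronic energy above the separated molecules in the gas phase comes to 8.1 kcal/mol at B3LYP-D3(BJ)/def2-SVP, 14.5 kcal/mol at M06-2X/def2-TZVP, 6.3 kcal/mol at PBE0-D3(BJ)/def2-TZVP, 13.9 kcal/mol at ωB97X-D/def2-TZVP and 14.0 kcal/mol at ωB97M-V/def2-TZVP. Each level can then be set against the one at which the structures were optimised. First, with B3LYP-D3(BJ)/def2-SVP as the reference, M06-2X/def2-TZVP//B3LYP-D3(BJ)/def2-SVP gives a barrier, counted from the separated molecules, that is 6.4 kcal/mol higher, in electronic energy in the gas phase. Next, with B3LYP-D3(BJ)/def2-SVP as the reference, ωB97X-D/def2-TZVP//B3LYP-D3(BJ)/def2-SVP gives a barrier, counted from the separated molecules, that is 5.8 kcal/mol higher, in electronic energy in the gas phase. Finally, with B3LYP-D3(BJ)/def2-SVP as the reference, PBE0-D3(BJ)/def2-TZVP//B3LYP-D3(BJ)/def2-SVP gives a barrier, counted from the separated molecules, that is 1.8 kcal/mol lower, in electronic energy in the gas phase.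

Where does the step lead? Its end is the vinyl sulfoxide `[CH2:5]=[C:3](C)[S@:4](=[O:9])CC`, drawn with a defined configuration at S4. The step shows a -23.9 kcal/mol reaction energy in electronic energy between the minima at the two ends of the path at ωB97M-V/def2-TZVP//B3LYP-D3(BJ)/def2-SVP in the gas phase. The calculation also gives a -16.9 kcal/mol reaction energy in electronic energy between the minima at the two ends of the path at B3LYP-D3(BJ)/def2-SVP in the gas phase.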